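The first thought on seeing the structures goes to the hydrogen that has to move: `C[C:4](=[O:9])[O:3][CH2:8][CH2:6]c1ccc(C#N)cc1>>C[C:4]([OH:9])=[O:3].N#Cc1ccc([CH:6]=[CH2:8])cc1`. The step drawn here, read from left to right, is an ester pyrolysis (syn elimination of an acid from a carboxylic or carbonic ester). As drawn, the acetyl carbon C4 carries a methyl group, the carbonyl oxygen O9 and the ester oxygen O3. O3 is bonded to the methylene carbon C8, and C8 is bonded to C6. C6 carries H6 and a benzene ring, and a cyano group stands para to the chain on that ring. The H6-O9 bond forms, and the bonds H6-C6 and C8-O3 break. C6-C8 rises to a double bond, O3-C4 rises to a double bond, and C4-O9 drops to a single bond. The atoms H6, C6, C8, O3, C4 and O9 make up a ring of six atoms at the transition state.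

The forecaster pictured O9 taking H6 from C6 through that ring while the C8-O3 bond broke. It reasoned that the aryl ring on C6 should lower the barrier somewhat by conjugation with the incipient double bond. The forecaster thought that the cyano group would add to this effect by acidifying H6. It argued that the primary carbon C8 would offer no stabilization for developing positive charge and would keep the barrier in the normal range for primary acetates. The forecaster concluded that the barrier should lie a little below that of a plain primary acetate. For the geometry, C8-O3 was expected to be stretched well beyond a normal single bond, since the forecaster reasoned that breaking at the primary carbon must be advanced to develop the alkene. H6 should stand roughly midway between C6 and O9, perhaps slightly closer to the oxygen given the enhanced acidity. The forecaster concluded that the transition state should be central.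

The geometry comes first. The reactant end of the path starts from H6-C6 at 1.10 Å at the reactant end of the path and C8-O3 at 1.44 Å. The bond that H6 makes to the carbonyl oxygen ends with H6-O9 at 0.98 Å at the product end of the path. At the saddle point, the optimised structure has H6-O9 at 1.20 Å at the transition state. The forecast of 1.25 Å for H6-O9 came out 0.05 Å too long, which counts as a hit. On the carbon side of the moving hydrogen, the same structure has H6-C6 at 1.43 Å. The bond to the ester oxygen stands with C8-O3 at 1.82 Å. The forecast of 2.00 Å for C8-O3 came out 0.18 Å too long.

Lengths alone leave open how far each bond has come, and bond orders speak to that question. The bond orders are of Wiberg's kind, in the IAO basis and the charges are IAO charges, at B3LYP-D3(BJ)/def2-SVP. The three bonds drawn as forming or breaking appear in the saddle point as H6-O9 with a bond order of 0.45 at the transition state, H6-C6 with a bond order of 0.37 and C8-O3 with a bond order of 0.51. Within the ring, the calculation also has C6-C8 with a bond order of 1.27, O3-C4 with a bond order of 1.43 and C4-O9 with a bond order of 1.41. The bond order of C8-O3 at the transition state, 0.51, is larger than that of H6-C6, 0.37. Counted against the end points of the path, H6-O9 has covered 57% of the way to its product bond order at the transition state. For the bond that H6 leaves, H6-C6 has covered 62% of the way to its product bond order. For the bond to the ester oxygen, C8-O3 has covered 45% of the way to its product bond order. H6-C6 is further along than C8-O3 at the transition state. The three forming and breaking bonds have made 54% of their change in bond order on average at the transition state, and the step has a synchronicity of 0.91 at the transition state. The blind forecast that the transition state would be central holds: the saddle point is central. The path runs in one stage.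

How high is the climb to this structure? Unless something else is named, an energy here is a free energy (harmonic, 1 atm) at B3LYP-D3(BJ)/def2-TZVP on geometries from B3LYP-D3(BJ)/def2-SVP in the gas phase, and a barrier is counted from the minimum at the reactant end of the path. The overall balance of the step is a 1.2 kcal/mol reaction energy in free energy (harmonic, 1 atm) between the minima at the two ends of the path at B3LYP-D3(BJ)/def2-TZVP//B3LYP-D3(BJ)/def2-SVP in the gas phase. What does a surrounding continuum do to the climb? Going from the gas phase to the SMD (solvation model based on density) continuum model of acetonitrile at B3LYP-D3(BJ)/def2-SVP, in electronic energy, moves the barrier, counted from the reactant at its lowest located minimum, by 0.1 kcal/mol, which counts as about the same. The same test with the other medium reads alike in form: going from the gas phase to the SMD (solvation model based on density) continuum model of toluene at B3LYP-D3(BJ)/def2-SVP, in electronic energy, moves the barrier, counted from the reactant at its lowest located minimum, by 0.2 kcal/mol, which counts as about the same. The remaining question is the choice of functional and basis set. Keeping the structures of the saddle point and of the minima on both sides as B3LYP-D3(BJ)/def2-SVP gave them, the barrier in free energy (harmonic, 1 atm) above the minimum at the reactant end of the path in the gas phase is 39.0 kcal/mol at B3LYP-D3(BJ)/def2-SVP, 43.0 kcal/mol at ωB97M-V/def2-TZVP, 43.3 kcal/mol at ωB97X-D/def2-SVP, 43.0 kcal/mol at ωB97X-D/def2-TZVP and 38.8 kcal/mol at B3LYP-D3(BJ)/def2-TZVP. The blind forecast of 45.0 kcal/mol for the barrier in free energy (harmonic, 1 atm) above the minimum at the reactant end of the path at B3LYP-D3(BJ)/def2-TZVP//B3LYP-D3(BJ)/def2-SVP in the gas phase came out 6.2 kcal/mol too high.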